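`CO[C:3]1=[CH:9][CH:8]=[CH:4][C@@H:6]1[SiH3:5]>>CO[C:3]1([SiH3:5])[CH:9]=[CH:8][CH:4]=[CH:6]1`

`c1coc([C:3]2=[CH:9][CH:8]=[CH:4][C@H:6]2[SiH3:5])n1>>c1coc([C:3]2([SiH3:5])[CH:6]=[CH:4][CH:8]=[CH:9]2)n1`

The two reactions shown share their class: either one, taken from left to right as drawn, is a [1,5]-sigmatropic shift of a silyl group around a cyclopentadiene ring.

Both the methoxy member and the oxazol-2-yl member keep their five-membered carbon ring, and each keeps one silyl group on that ring. On the left-hand side of each reaction stands a cyclopentadiene with the double bonds C3-C9 and C8-C4. Its silyl group sits on C6, the ring carbon with four single bonds, which also carries a hydrogen. On the right-hand side stands the isomer with the silyl group on C3, and C3 is now the ring carbon with four single bonds. In both reactions, the right-hand side has the new bond Si5-C3, and Si5-C6 is lost. C3-C9 and C8-C4 drop to single bonds, while C6-C4 and C9-C8 rise to double bonds. The one group that is changed is the one on C3: in the methoxy member a methoxy group, bound through its oxygen; in the oxazol-2-yl member an oxazole ring, bound through the carbon between its oxygen and nitrogen. On the left-hand side this group sits on C3, an atom whose bonds change, next to C6, which holds Si5. On the right-hand side it sits on C3 beside Si5.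

The same structures, optimised at B3LYP-D3(BJ)/def2-SVP, are used for both kinds of energy, and the harmonic frequencies come from that level; reaction energies are ranked with their signs, the more negative being the lower, and not ranked at 1.0 kcal/mol or less apart; the level B3LYP-D3(BJ)/def2-SVP and the gas phase are common to the four reaction energies; a reaction energy is, for both members, the difference between the reactant and the product, each at its lowest located minimum, left-hand side subtracted from right-hand side; in the free energies the temperature is 298.15 K and each molecule is an ideal gas at 1 atm. For the reaction energy in electronic energy the calculation returns 14.8 kcal/mol for the methoxy member and 9.3 kcal/mol for the oxazol-2-yl member; the oxazol-2-yl member's reaction energy is the lower of the two, by 5.5 kcal/mol. In free energy the reaction energy of the methoxy member is 14.6 kcal/mol and that of the oxazol-2-yl member 8.7 kcal/mol; the difference comes to 5.9 kcal/mol, and the lower value belongs to the oxazol-2-yl member. Run the oxazol-2-yl member's reaction forwards and the methoxy member's backwards, on paper: the energy of that exchange is the oxazol-2-yl member's reaction energy less the methoxy member's. The methoxy member's reaction energy shifts by -0.2 kcal/mol between electronic energy and free energy; the oxazol-2-yl member's shifts by -0.6 kcal/mol; the difference between the two changes by 0.4 kcal/mol, from -5.5 kcal/mol to -5.9 kcal/mol. Within the class (127 counted pairs from 106 reactions), this change of the kind of energy shifts a reaction energy by 0.3 kcal/mol and the difference within a pair by 0.4 kcal/mol, median sizes; in eight pairs out of ten the difference changes by at most 0.7 kcal/mol; for the 108 pairs that can be ranked in electronic energy, the ranking in free energy is the same in 98, reversed in none and too close to call in 10; this pair was itself counted. On a further pair from this class, take the difference as it stands in electronic energy and use that value in free energy: eight pairs out of ten stay within 0.7 kcal/mol; in 98 of the 108 ranked pairs the lower member stays the same; single reaction energies are shifted no more than differences in this class: 0.3 kcal/mol against 0.4 kcal/mol in the median; what is measured is the change of the kind of energy, not the error of the harmonic treatment. The rule, applied to this pair, misses by 0.4 kcal/mol, within the 0.7 kcal/mol allowed; the ranking is the same both times: the oxazol-2-yl member lies lower in electronic energy and in free energy.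

How often such an estimate holds was counted on some computed cases of the class; for further cases it may hold less often.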